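`[N-:8]=[N+:9]=[O:3].CC(=O)O[C:2]1=[CH:4]CCCC1`

The ring of atoms in which the bonds change has five members, O3, N9, N8, C2 and C4, three of them from one molecule and two from the other: `[N-:8]=[N+:9]=[O:3].CC(=O)O[C:2]1=[CH:4]CCCC1>>CC(=O)O[C@:2]12CCCC[C@H:4]1[O:3][N:9]=[N:8]2`. As drawn, from left to right, this step is a 1,3-dipolar cycloaddition of nitrous oxide to an alkene. Two molecules stand on the left. Nitrous oxide is a chain of three atoms, drawn with a negative formal charge on the terminal N8, a positive formal charge on the central N9, and double bonds from N9 to N8 and to O3. Its partner is a cyclohexene, a carbon ring of six atoms whose double bond joins C2 and C4. At C2 an acetate group is attached through its oxygen atom, and C4 carries one hydrogen. One molecule stands on the right, a bicyclic compound in which a new five-membered ring shares the C2-C4 bond with the six-membered carbon ring. Two bonds form: O3-C4 and N8-C2. The terminal nitrogen of nitrous oxide ends on the carbon with the acetate group, and its oxygen on the carbon with the hydrogen. C2-C4 drops to a single bond, and O3-N9 drops to a single bond. The formal charges on N8 and N9 are gone on the product side. C2 and C4 are stereocentres in the product, and the drawing fixes the configuration at each. For both reaction energies the reactant side's energy is taken off the product side's: a difference between the separate, relaxed molecules of the two sides; the class is one in which two molecules become one; the level is B3LYP-D3(BJ)/def2-SVP in the gas phase, for geometries and harmonic frequencies too; free energies are for ideal gases at 298.15 K, each species at 1 atm. This step has an electronic reaction energy of -6.7 kcal/mol; in free energy it stands at 8.5 kcal/mol: a correction of +15.2 kcal/mol. Two molecules end as one, so free motion has turned into vibration: the entropy term alone comes to +13.4 kcal/mol; the remaining +1.8 kcal/mol of the correction comes from zero-point energy and thermal enthalpy. Leaving the class aside and counting all 22,021 computed steps in which two molecules become one, none larger than 28 non-hydrogen atoms, +18.1 kcal/mol is the median correction, and from +16.1 kcal/mol to +19.7 kcal/mol lie four in five; where no class is known, add 18.1 kcal/mol to the electronic reaction energy and keep a margin of 2.0 kcal/mol. That count is mostly of cycloadditions, though, and a whole class of any kind can lie outside its margin, often at about 15 kcal/mol. In this one class 152 steps are counted: median correction +14.3 kcal/mol, four fifths of them between +13.6 kcal/mol and +15.3 kcal/mol; the step told here stands inside that range. The class's rule gives a further step's reaction energy in free energy as its electronic reaction energy plus 14.3 kcal/mol, give or take 1.0 kcal/mol, as far as that range reaches from the median; both margins are on the correction between the two kinds of energy, neither on the level's own error. Here the rule by the count of molecules yields 11.4 kcal/mol and the calculation 8.5 kcal/mol: a gap of 2.9 kcal/mol, outside that rule's margin of 2.0 kcal/mol. Worked with the class's median, -6.7 kcal/mol plus 14.3 kcal/mol comes to 7.6 kcal/mol, 0.9 kcal/mol from the computed 8.5 kcal/mol, inside the class's margin of 1.0 kcal/mol; on this step the class's rule is the closer of the two.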